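For the step `Fc1ccccc1[C:9](/[CH:8]=[CH:7]\[CH:3]=[CH2:5])=[O:2]>>Fc1ccccc1[C:9]1=[CH:8][CH:7]=[CH:3][CH2:5][O:2]1`, which bonds change, and what does the calculation give for its barrier?

C5-O2 has to be made, and the five further changes are changes of bond order among the atoms C5, C3, C7, C8, C9 and O2. As drawn, from left to right, this step is a 6 pi electrocyclic ring closure.

The reactant, `[CH2:5]=[CH:3]/[CH:7]=[CH:8]\[C:9](=[O:2])c1ccccc1F`, is an open-chain conjugated dienone. Its six reacting atoms form one unbranched chain in the order O2, C9, C8, C7, C3, C5, with double bonds at C9-O2, C7-C8 and C5-C3 and single bonds at C8-C9 and C3-C7. The central double bond, C7-C8, is drawn cis: C9 and C3 stand on the same side of it. One end of the chain is the carbonyl oxygen O2, which is bonded to C9 alone. The other end is the terminal methylene carbon C5, with its two hydrogens. C3, C7 and C8 each carry one hydrogen. C9 carries an ortho-fluorophenyl group, and the fluorine stands on the aryl carbon next to the one attached to C9. This aryl group lies outside the list of changing bonds, and every hydrogen stays on its carbon.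

Along the chain, C5-O2 forms, C9-O2 drops to a single bond, C8-C9 rises to a double bond, C7-C8 drops to a single bond, C3-C7 rises to a double bond and C5-C3 drops to a single bond. The product, `Fc1ccccc1[C:9]1=[CH:8][CH:7]=[CH:3][CH2:5][O:2]1`, has a new six-membered ring, closed by C5-O2: O2 now bears two carbons, C5 is a ring methylene, and C9 bears O2, the aryl group and a double bond to C8.

Gas phase, electronic energies, barriers from the reactant at its lowest located minimum; the geometries come from B3LYP-D3(BJ)/def2-SVP. This step's barrier reads 23.4 kcal/mol at M06-2X/def2-TZVP and 22.5 kcal/mol at ωB97M-V/def2-TZVP, a move by -0.9 kcal/mol. For that change the class's median is -0.4 kcal/mol over 171 steps computed alike; eight of ten lie between -1.0 kcal/mol and +0.2 kcal/mol; this step lies inside that span. A small median move, -0.4 kcal/mol: on a next step of this class computed alike allow for 0.6 kcal/mol around the barrier at M06-2X/def2-TZVP with the median added: so near the sum came to the barrier at ωB97M-V/def2-TZVP in eight of ten or more of these steps. For this step too the sum came within the allowance: 23.0 kcal/mol, 0.5 kcal/mol from its barrier at ωB97M-V/def2-TZVP.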